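The question: in the step `C1CC([C:6](=[CH2:2])[CH2:9][N:8]=[N+:5]=[N-:3])C1>>C1CC([C:6]([CH2:2][N:3]=[N+:5]=[N-:8])=[CH2:9])C1`, which bonds change between which atoms, and how high is the barrier? C6 carries a cyclobutane ring and is joined by a double bond to the methylene carbon C2 and by a single bond to the methylene carbon C9. C9 bears the azide group through N8, and the azide chain runs from N8 over N5 to N3, with the formal positive charge on N5 and the formal negative charge on N3. C2 and N3 are the two ends of a chain of six atoms: C2, C6, C9, N8, N5, N3. As drawn, from left to right, this step is a [3,3]-sigmatropic shift of an allylic azide (Winstein rearrangement). The molecules on the two sides of this step are the same, though atoms have changed places: the step is degenerate. N3-C2 forms and N8-C9 breaks. C9-C6 rises to a double bond and C6-C2 drops to a single bond. In the product C2 is a methylene carbon bearing the azide group through N3, C9 is the methylene end of the new double bond to C6, and the formal negative charge stands on N8, now the free end of the azide chain. Both barriers are electronic energies in the gas phase, counted from the reactant at its lowest located minimum, on geometries from B3LYP-D3(BJ)/def2-SVP. 25.8 kcal/mol at B3LYP-D3(BJ)/def2-SVP, 28.0 kcal/mol at ωB97M-V/def2-TZVP: this step's barrier moves by +2.2 kcal/mol between the two. The 141 steps of its class computed alike show +2.3 kcal/mol in the median for that change, eight of ten between +1.5 kcal/mol and +3.1 kcal/mol: this step lies inside that span. For a next step computed alike, put the ωB97M-V/def2-TZVP barrier at the B3LYP-D3(BJ)/def2-SVP barrier plus the class's median, allowance 0.8 kcal/mol: it held in eight of ten or more of these steps. This step's own barriers, 25.8 kcal/mol at B3LYP-D3(BJ)/def2-SVP and 28.0 kcal/mol at ωB97M-V/def2-TZVP, differ by 2.2 kcal/mol; the sum with the median, 28.1 kcal/mol, is 0.1 kcal/mol off, within the allowance. This step is itself among the 141 steps counted.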